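Here is the step: `[Rh+2:6]<-1<-2<-3<-4([O:4]C(C)=[O:2])(<-[n:3]5c(-c6[cH:1]c(-c7ccccc7)nnc6)ccnc5-c5ccncc5)<-[c]5([c]1([c]4([c-]3(C)[c]52C)C)C)C>>[Rh+2:6]<-1<-2<-3<-4<-5(<-[c]6(C)[c]1(C)[c]2([c-]4(C)[c]36C)C)([c:1]1c(-c2ccnc(-c3ccncc3)[n:3]25)cnnc1-c1ccccc1)<-[O:4]=C([OH:2])C`. The origin of coordinates and energies is OrbMol v2 (a neural network potential).

Begin at the phenyl ring at the far end of the ligand. It sits on a pyridazine, and the neighbouring ring carbon, C1, holds H1. The carbon beyond C1 ties the pyridazine to a pyrimidine, whose N3 lends electrons to Rh6. On the other side of N3, the pyrimidine carries a pyridine ring, joined through the carbon opposite its nitrogen. That brings us to the metal. In the starting complex Rh6 holds pentamethylcyclopentadienyl and acetate. The complex is a cation with one charge, computed without a counterion. The start is the form with one carboxylate arm free, and the cost of getting there from the chelate is left out. The step is a carbon-hydrogen cleavage at rhodium in which a bound carboxylate takes the hydrogen. By the drawing, Rh6-C1 and H1-O2 form, and C1-H1 breaks.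

The drawing leaves the shape of the passage open. How near does C1 come to the metal along the way? Rh6-C1 is 2.69 Å at the start, 2.26 Å at the transition state and 2.07 Å at the end. How far has H1 travelled between its two partners? At the start C1-H1 is 1.08 Å, at the transition state 1.34 Å, and H1-O2 is 1.28 Å at the saddle and 0.98 Å at the end. Does H1 cross on a straight line from C1 to O2? At the saddle point the angle C1-H1-O2 comes to 169°. Do the other holds on the metal give way? Rh6-N3 runs from 2.18 Å at the start to 2.18 Å at the saddle point and to 2.17 Å at the end. Rh6-O4 moves from 2.05 Å at the start to 2.11 Å at the saddle and to 2.20 Å at the end. At the end, C1 and N3 both sit on Rh6, in a ring that runs through the two joined heterocycles, and O4 belongs to an acetic acid. What bite does that ring take? At the saddle point the angle N3-Rh6-C1 is 77°, at the end 79°. Where does O4 stand against the incoming carbon? At the transition state the angle O4-Rh6-C1 comes to 95°.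

How high is the pass, and where does the step land? OrbMol v2 imitates ωB97M-V/def2-TZVPD, and a small network trained at that level on similar steps corrected the electronic energies. The electronic energies hold no zero-point energy, and a hydrogen moves in this step. Gas-phase electronic energy is meant, counted from the starting minimum. The passage carries a barrier of 9.7 kcal/mol. One starting conformer lies behind the barrier. Counted from the start, the final form is 5.0 kcal/mol lower, leaving 14.7 kcal/mol for the reverse step. The remaining steps of the cycle were not computed.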